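`[N-:9]=[N+:2]=[O:4].Clc1cccc(C[C:5]#[CH:1])c1`

Two bonds to make, O4-C5 and N9-C1, and the drawing breaks none outright: `[N-:9]=[N+:2]=[O:4].Clc1cccc(C[C:5]#[CH:1])c1>>Clc1cccc(C[c:5]2[o:4][n:2][n:9][cH:1]2)c1`.

As drawn, from left to right, this step is a 1,3-dipolar cycloaddition of nitrous oxide to an alkyne.

Nitrous oxide is the three-atom chain N9, N2, O4, drawn with two double bonds, a negative formal charge on the terminal N9 and a positive one on the central N2; O4 at the other end carries no formal charge. The alkyne is `[CH:1]#[C:5]Cc1cccc(Cl)c1`: C1 is the terminal carbon and carries the hydrogen, C5 is the internal carbon and carries a methylene group, and that methylene links to a benzene ring with chlorine meta to it. O4-N2 drops to a single bond, and C5-C1, drawn triple, becomes a ring bond. New in the product is a five-membered ring with one oxygen and two nitrogens in it and no formal charges: C5 now bears O4 and the methylene, and C1 bears N9 and its hydrogen.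

The two barriers are taken from the separated molecules; one level serves throughout, B3LYP-D3(BJ)/def2-SVP in the gas phase, for geometries and harmonic frequencies too; in this class two molecules meet at the saddle point. Vibrations keep half a quantum each even at absolute zero: the zero-point energy; its change on the way to the saddle point goes into the barrier. The correction of +0.7 kcal/mol carries this step's electronic barrier, 22.6 kcal/mol, to the barrier with zero-point energy, 23.3 kcal/mol. In the 119 steps counted for this class the median correction is +0.6 kcal/mol, four in five from +0.5 kcal/mol to +0.7 kcal/mol; this step's correction lies at the upper end of that range. The rule to carry over: electronic barrier plus 0.6 kcal/mol gives the barrier with zero-point energy, within 0.1 kcal/mol for at least four in five counted steps. Checked on this step itself: 23.2 kcal/mol from the rule, 23.3 kcal/mol from the calculation, a distance of 0.1 kcal/mol, inside the margin.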